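`o1c2[n:9]cnc(Nc3cccc(Br)c3)c2c(C(=O)OCC)c1C.[CH2:5]([Br:4])C=C`

Which bonds change here? N9-C5 forms and C5-Br4 breaks, as you can read from the reaction as drawn: `o1c2[n:9]cnc(Nc3cccc(Br)c3)c2c(C(=O)OCC)c1C.[CH2:5]([Br:4])C=C>>C=C[CH2:5][n+:9]1cnc(c2c1oc(C)c2C(=O)OCC)Nc1cc(Br)ccc1.[Br-:4]`. In kind, the step is an SN2 attack on an alkyl halide by a pyridine-type ring nitrogen. Now look at what surrounds the reacting atoms. N9 is a ring nitrogen that carries no hydrogen; its ring neighbours are a carbon bearing one hydrogen and the fusion carbon that carries the ring oxygen. The arylamino group stands on the carbon beyond the second ring nitrogen. The ester group and the methyl group stand on the ring that holds the oxygen. C5 is a methylene carbon bonded to Br4 and to the vinyl group. In the product, N9 carries a formal positive charge and Br4 is a bromide anion.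

What can you not read from the drawing? How long are the two bonds at the saddle point, which partner gives up charge, and how high does the barrier lie? Begin with the reactant: the optimised allyl bromide has a C5-Br4 separation of 1.96 Å at the path's reactant end. And at the saddle point? The computed structure shows lengths of 1.89 Å for N9-C5 and 2.63 Å for C5-Br4 at the saddle point. On the product side, you find an N9-C5 distance of 1.49 Å at the product end of the path.

How far has each bond changed at the saddle point? For this question, note that Wiberg bond orders and charges were computed with GFN2-xTB. The calculation shows a bond order of 0.41 for N9-C5 at the transition state and a bond order of 0.38 for C5-Br4. Which partner gives electrons? The substrate has given up charge at the saddle point, and the allyl bromide has taken up charge at the transition state.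

Now for the energy. The neural network potential OrbMol v2 gave both geometries and energies. Here, the measure is gas-phase electronic energy, from the complex of both partners, where nothing else is named. How high is the step, then? The calculation returns a 33.3 kcal/mol barrier. The path was followed from a single starting conformer. The potential was trained to match ωB97M-V in def2-TZVPD.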